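A: The reactant is `CC1COC1`, a four-membered ring holding one oxygen, and the products are `C=CC` and `C=O`. On seeing this the forecaster thought of a ring that falls into an alkene and a carbonyl compound. It reasoned that an even cleavage of both ring bonds would be electronically unfavourable. The forecaster expected one breaking bond to be almost gone at the saddle point and the other only stretched.

B: Which bonds are in play, by label?

A: With labels the step is `C[CH:3]1[CH2:1][O:7][CH2:2]1>>C[CH:3]=[CH2:1].[O:7]=[CH2:2]`. C3-C2 breaks and C1-O7 breaks. C3-C1 rises to a double bond, and O7-C2 rises to a double bond as well.

B: And which of the breaking bonds did the forecaster stretch further?

A: The forecaster reasoned that cleaving C1-O7 would put cationic character on a primary carbon, which it judged poor. It thought that cleaving C3-C2 would leave a centre at C2 supported by the oxygen lone pair, and that C3 would gain from carrying the methyl group. The forecaster therefore expected C3-C2 to be the long one at the saddle point and C1-O7 the short one.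

B: What about the height and the look of the saddle point?

A: The forecaster argued that thermal fragmentations of rings like this one should have a typical barrier, and that the method would shift it only slightly. It expected an energy cost for the step and one bond almost cleaved. The forecaster concluded that the transition state would be late.

Bond orders (Wiberg, IAO basis) and IAO charges are ours, at B3LYP-D3(BJ)/def2-SVP on the geometries of the data set of Grambow, Pattanaik and Green, as is any energy named at that level. The saddle point and the energies at B97-D3/def2-mSVP are that set's own: electronic energies in the gas phase, each side as the set optimised it, the molecules of a side together as one complex. The set checked that the motion of the imaginary mode fits the bonds that change, and it reports no path followed down from the saddle point.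

B: Take the carbon-carbon bond of the ring, then.

A: The optimised ring has C3-C2 measuring 1.55 Å in the reactant, and the saddle point has C3-C2 measuring 1.93 Å at the transition state. On that distance, the forecast of 2.25 Å for C3-C2 is 0.32 Å longer than the calculated value.

B: And the carbon-oxygen bond?

A: Here the calculation finds C1-O7 measuring 1.45 Å in the reactant and C1-O7 measuring 2.12 Å at the transition state. The forecast of 1.80 Å for C1-O7 is 0.32 Å shorter than the calculated value. The guess that C3-C2 would be the long bond at the saddle point and C1-O7 the short one does not hold.

B: What do the bond orders say for the two?

A: In bond orders, the bond order of C3-C2 at the transition state, 0.49, is larger than that of C1-O7, 0.38. The two bonds that gain double-bond character appear as C3-C1 with a bond order of 1.29 at the transition state and O7-C2 with a bond order of 1.34.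

B: How high is the saddle point?

A: Seen from the other side, there is a reverse barrier above the products' complex that comes to 57.2 kcal/mol. The balance of the step is a reaction energy that comes to 3.3 kcal/mol. In the forward direction the computed result is a barrier above the reactant that comes to 60.6 kcal/mol. For this height, the blind forecast of 62.0 kcal/mol for the barrier lies 1.4 kcal/mol over the calculated value and counts as a hit.

B: How far have the breaking bonds come as shares of their change?

A: Bond by bond: C3-C2 has made 51% of its change in bond order at the transition state, and C1-O7 has made 62% of its change in bond order. On average the two breaking bonds stand at 57% of their change in bond order. As to the position of the saddle point, the blind forecast that the transition state would be late does not hold: this is a central transition state.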